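`CC(C)[N:7]=[N+:1]=[N-:8].C[C:9](C)=[CH:2][N+](=O)[O-]`

Notes to self on this one. Bonds to make: N7-C9 and N8-C2. None to break outright. The step as drawn: `CC(C)[N:7]=[N+:1]=[N-:8].C[C:9](C)=[CH:2][N+](=O)[O-]>>CC(C)[N:7]1[N:1]=[N:8][C@H:2]([N+](=O)[O-])[C:9]1(C)C`. As drawn, from left to right, this step is a 1,3-dipolar cycloaddition of an azide to an alkene.

Left side, piece by piece. The azide `CC(C)[N:7]=[N+:1]=[N-:8]` is a chain of three nitrogens, N7, N1 and N8. N7 carries the isopropyl group, N1 carries a formal plus charge and N8 a formal minus charge. The alkene `C[C:9](C)=[CH:2][N+](=O)[O-]` has its double bond between C9 and C2. C9 carries two methyl groups. C2 carries the nitro group and one hydrogen.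

Now the right side. The product is `CC(C)[N:7]1[N:1]=[N:8][C@H:2]([N+](=O)[O-])[C:9]1(C)C`, and it holds a five-membered ring. Going round that ring by labels: N7, N1, N8, C2, C9, and back to N7. C9-C2 drops to a single bond, and so does N7-N1. C9 ends up joined to N7, C2 and its two methyl groups, and it has no hydrogen. C2 ends up joined to N8, C9 and the nitro group, and it keeps its hydrogen. N7 keeps its isopropyl group. The formal charges on N1 and N8 are gone in the product, while the nitro group keeps its own. Every atom of the two reactants ends up in the one product, so nothing leaves.

Conventions for the numbers: what follows is electronic energy at B3LYP-D3(BJ)/def2-SVP in the gas phase, with each barrier counted from the complex of the two partners, wherever nothing else is named. Also, bond orders are Wiberg bond orders in the IAO basis.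

In the calculation, the atoms to watch along the path are N7 with C9 and N8 with C2: 24% into the stretch of the path in which the bonds change, the electronic energy at B3LYP-D3(BJ)/def2-SVP in the gas phase stands at 16.5 kcal/mol above the complex of the two partners; N7-C9 is 2.27 Å long (bond order 0.16), N8-C2 is 2.41 Å long (0.12).

How high is the barrier? The calculation gives a 20.4 kcal/mol barrier above the complex of the two partners, in electronic energy at B3LYP-D3(BJ)/def2-SVP in the gas phase, and right beside it stands a 23.4 kcal/mol barrier above the complex of the two partners, in electronic energy at ωB97M-V/def2-TZVP//B3LYP-D3(BJ)/def2-SVP in the gas phase.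

Where does the transition state lie? 46% of the stretch of the path in which the bonds change lies before the transition state. Early or late is judged here by the bond orders: on average the two forming bonds have come 37% of their way at the transition state (early under 40%, late over 60%), which makes it early; the place on the way, in per cent of the stretch, is a second measure. Along the path the bonds change in one stage.

Next computed point, same atoms, N7 with C9 and N8 with C2: 77% into the stretch of the path in which the bonds change, the electronic energy at B3LYP-D3(BJ)/def2-SVP in the gas phase stands at 7.2 kcal/mol above the complex of the two partners; N7-C9 is 1.75 Å long (bond order 0.75), N8-C2 is 1.81 Å long (0.75). At 77% of that stretch the path is not yet at its end: the energy there lies 24.2 kcal/mol above the minimum at the product end of the path. The step has a reaction energy that comes to -17.0 kcal/mol between the minima at the two ends of the path, in electronic energy at B3LYP-D3(BJ)/def2-SVP in the gas phase.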